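In `C/[C:6]([C:9]#N)=[C:3](\N)[N:2](C)C>>C[N:2](C)[C:9]#N.C[C:6]#[C:3]N`, the bonds that have to be made and broken are named by their atom labels. Sorted by what happens to the bonds, this step stands with steps that start from one molecule, from a public data set, recomputed alike, in which likewise a carbon-nitrogen bond forms, a carbon-carbon bond breaks, a carbon-nitrogen bond breaks and a carbon-carbon double bond becomes a triple bond. Membership goes by the changing bonds and by which of them share an atom, not by what else the molecule bears; the largest member has 10 non-hydrogen atoms. N2-C9 has to form, C6-C9 and N2-C3 have to break, and C3-C6 rises to a triple bond. The reactant `C/[C:6]([C:9]#N)=[C:3](\N)[N:2](C)C` is a single open-chain molecule built on the carbon-carbon double bond C3-C6, and each of the four positions on that double bond is occupied by a group other than hydrogen. C3 bears a primary amino group and a dimethylamino group, whose nitrogen is N2 and carries two methyl groups. C6 bears a methyl group and a cyano group, whose carbon is C9, joined to its nitrogen by a triple bond. N2 and C9 stand on neighbouring carbons of the double bond, C3 and C6. At the saddle point the reacting atoms N2, C3, C6 and C9 form a ring of four atoms. The step gives two molecules. In `C[N:2](C)[C:9]#N`, dimethylcyanamide, N2 now bears the two methyl groups and the cyano carbon C9. In `C[C:6]#[C:3]N`, C3 bears the amino group and C6 the methyl group, at the two ends of the new triple bond. The geometries come from B3LYP-D3(BJ)/def2-SVP; the barriers, electronic energies in the gas phase, count from the minimum at the reactant end of the path. From M06-2X/def2-TZVP to ωB97M-V/def2-TZVP this step's barrier goes from 93.1 kcal/mol to 91.2 kcal/mol: by -1.9 kcal/mol. The 56 steps of its class computed alike show -1.4 kcal/mol in the median for that change, eight of ten between -2.4 kcal/mol and -0.4 kcal/mol: this step lies inside that span. For a next step of this class computed alike, add the class's median to its barrier at M06-2X/def2-TZVP and allow 1.0 kcal/mol either way for the barrier at ωB97M-V/def2-TZVP: eight of ten or more of the counted steps lay inside. This step itself: 93.1 kcal/mol at M06-2X/def2-TZVP against 91.2 kcal/mol at ωB97M-V/def2-TZVP, 1.9 kcal/mol apart; with the median added 91.7 kcal/mol, 0.5 kcal/mol apart: within the allowance. This step is one of the 56 steps counted.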